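In `C[C:8](=[O:1])[O:2][CH2:7][CH2:9]c1cccc(Cl)c1>>C[C:8]([OH:1])=[O:2].Clc1cccc([CH:9]=[CH2:7])c1`, the bond H9-O1 has to be made, and the bonds H9-C9 and C7-O2 have to be broken. The step drawn here, read from left to right, is an ester pyrolysis (syn elimination of an acid from a carboxylic or carbonic ester). The reactant `C[C:8](=[O:1])[O:2][CH2:7][CH2:9]c1cccc(Cl)c1` is an acetate ester. Its acyl part is a methyl group on the carbonyl carbon C8, which carries the doubly bonded oxygen O1 and the singly bonded oxygen O2. O2 links C8 to the alkyl part, a chain of two carbons. C7 is the methylene carbon on O2. C9 is the methylene carbon next to it, and it bears the aromatic ring, the hydrogen H9 and a second hydrogen that stays in place. The aromatic ring is a benzene ring with a chlorine atom meta to the chain. H9 passes from C9 to O1, the carbonyl oxygen of the same molecule. At the saddle point the reacting atoms H9, O1, C8, O2, C7 and C9 form a ring of six atoms. Three further bonds change their order: C9-C7 rises to a double bond, O2-C8 rises to a double bond, and C8-O1 drops to a single bond. The methyl group on C8 and the chlorine-bearing ring remain as drawn. The step gives two molecules. In acetic acid, `C[C:8](=[O:2])[OH:1]`, O1 now bears the former H9 and O2 is the new carbonyl oxygen. In the chlorostyrene `[CH2:7]=[CH:9]c1cccc(Cl)c1`, the new vinyl group has C9 bearing the aromatic ring and C7 as its methylene end. Both barriers are electronic energies in the gas phase, counted from the reactant at its lowest located minimum, on geometries from B3LYP-D3(BJ)/def2-SVP. -1.4 kcal/mol: by so much this step's barrier moves from M06-2X/def2-TZVP, 50.7 kcal/mol, to ωB97M-V/def2-TZVP, 49.3 kcal/mol. The 151 steps of its class computed alike show -2.5 kcal/mol in the median for that change, eight of ten between -2.8 kcal/mol and -1.5 kcal/mol: this step lies over the upper end of that span. For a next step of this class computed alike: add the class's median to the barrier at M06-2X/def2-TZVP and allow for 1.0 kcal/mol: in eight of ten or more of these steps the sum lay that near the barrier at ωB97M-V/def2-TZVP. For this step the sum is 48.2 kcal/mol and the barrier at ωB97M-V/def2-TZVP 49.3 kcal/mol: 1.1 kcal/mol apart, outside the allowance; taken as it is, the barrier at M06-2X/def2-TZVP misses that at ωB97M-V/def2-TZVP by 1.4 kcal/mol; this step is one of the 151 steps counted.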